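Which of the two new carbon-carbon bonds is the shorter at the transition state of this step? I look at the drawing.

`[C@@]12(C)CCCC([C@]1(/[CH:7]=[CH:2]/C(C)=O)O2)(C)C.[cH:3]1[cH:8][cH:1]o[cH:9]1>>CC1(C)[C@]2([C@H:7]3[C@H:2](C(C)=O)[C@H:9]4[CH:3]=[CH:8][C@@H:1]3O4)O[C@@]2(CCC1)C`

I take the substrate. C2 and C7 are joined by a double bond. C2 carries the acetyl group. C7 carries a ring carbon. That carbon belongs to a three-membered ring with one oxygen and to a six-membered carbon ring. Its neighbour in the six-membered ring bears two methyl groups. The other carbon of the three-membered ring bears one methyl group.

Now the furan. Its oxygen is bonded to C1 and C9. C1 is double-bonded to C8. C9 is double-bonded to C3. C8 and C3 are joined by a single bond.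

I list the changes. C7-C1 forms. C2-C9 forms. C2-C7 becomes a single bond. C1-C8 becomes single. C3-C9 falls to a single bond. C8-C3 rises to a double bond. In the product the furan oxygen bridges C1 and C9.

The reaction is a Diels-Alder reaction.

The two ends of the substrate carry different groups. Does the acetyl end or the ring end have the shorter new bond? Which partner gives up charge? What is the barrier? A neural network potential named OrbMol v2 supplied both energies and geometries. The potential imitates ωB97M-V with def2-TZVPD. A small network trained on similar steps at the potential's target DFT level corrected both geometries and energies.

I go to the transition state. C2-C9 at the saddle point, 2.41 Å, is longer than C7-C1, 1.94 Å. For scale I set beside these a C7-C1 distance of 1.56 Å at the path's end and a C2-C9 distance of 1.58 Å at the product end of the path.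

Next I want the bond orders: GFN2-xTB supplied the Wiberg bond orders and the charges. The new bonds stand at C7-C1 with a bond order of 0.46 at the transition state and C2-C9 with a bond order of 0.22. The double bonds as drawn show C2-C7 with a bond order of 1.41, C1-C8 with a bond order of 1.28 and C3-C9 with a bond order of 1.37. The bond between the two inner furan carbons has C8-C3 with a bond order of 1.52.

Now the charge question. The furan has given up electron density at the saddle point, and the substrate has taken up electron density at the saddle point.

I turn to the energy.

Energies now: the measure is gas-phase electronic energy, from the separate molecules.

How high is the step? I write down a barrier that comes to 23.4 kcal/mol. The barrier rests on a single initial conformer.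

Where does the step finish? I note an energy change of -6.8 kcal/mol between the isolated, relaxed molecules of the two sides.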